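Exam question: in the step `O=[C:8]1[O:4][C@H:5]2[CH:2]=[CH:10][C@:1]1(F)[CH:11]=[C:7]2c1cccs1>>O=[C:8]=[O:4].F[c:1]1[cH:10][cH:2][cH:5][c:7](-c2cccs2)[cH:11]1`, what is each molecule, and which bonds between labelled atoms are gone on the product side and which are new?

At C1 sit a fluorine atom and the carbonyl carbon C8, and C1 carries no hydrogen. At C5 sit a hydrogen atom and the ring oxygen O4. Next to C5 stands C7, which bears a thiophene ring through the ring carbon beside sulfur.

As drawn, from left to right, this step is a retro-Diels-Alder loss of carbon dioxide from the bicyclic adduct of a 2-pyrone and an alkyne.

C1 and C5 are the bridgeheads of the reactant, and three bridges join them: O4-C8, in which C8 also bears a doubly bonded oxygen; C10-C2, drawn double; and C11-C7, drawn double. One product is carbon dioxide, with C8 at its centre and O4 as one of its two oxygens. The other product is a benzene ring built from C1, C10, C2, C5, C7 and C11, with the fluorine on C1 and the thiophene ring on C7; these two substituents stand meta, with C11 between their carbons.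

Two bonds break: C1-C8 and C5-O4. No pair of atoms that is unbonded in the reactant is bonded on the product side. O4-C8 rises to a double bond. C1-C10, C1-C11, C2-C5 and C5-C7, drawn single in the reactant, gain double-bond character. C10-C2 and C11-C7 are drawn in the product as bonds of the benzene ring. C1 and C5 are drawn as stereocentres in the reactant; on the product side they carry no stereo mark.

The energies are electronic, in the gas phase; by reaction energy is meant the difference between the separate, relaxed molecules of the two sides; both levels are run on one set of geometries, from B3LYP-D3(BJ)/def2-SVP. At B3LYP/def2-SVP this step's reaction energy is -55.9 kcal/mol; at B3LYP-D3(BJ)/def2-SVP it is -50.5 kcal/mol; that is a shift of +5.4 kcal/mol. Within the class, over 367 counted steps, the median shift is +5.7 kcal/mol, with eight of ten between +5.4 kcal/mol and +6.4 kcal/mol; among those counted, this step lies at the lower end of that span. As to a further step of the class, the class's rule gives its reaction energy at B3LYP-D3(BJ)/def2-SVP as the one at B3LYP/def2-SVP plus 5.7 kcal/mol, allowing 0.7 kcal/mol, as far as that span reaches from the median; what the margin covers is the shift's spread among the counted steps, not the error of either level. Applied to this step, the rule turns -55.9 kcal/mol into -50.2 kcal/mol (plus 5.7 kcal/mol), against -50.5 kcal/mol at B3LYP-D3(BJ)/def2-SVP; 0.3 kcal/mol apart, inside the margin.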